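Chloro member: `Cl[C:3]([CH:6]=[C:7]=[O:5])=[O:9].C[Si](C)(C)[C:1]#[CH:10]>>C[Si](C)(C)[c:1]1[c:7](=[O:5])[cH:6][c:3](Cl)[o:9][cH:10]1`

Trifluoromethyl member: `FC(F)(F)[C:3]([CH:6]=[C:7]=[O:5])=[O:9].C[Si](C)(C)[C:1]#[CH:10]>>C[Si](C)(C)[c:1]1[c:7](=[O:5])[cH:6][c:3](C(F)(F)F)[o:9][cH:10]1`

Each of the two reactions drawn here, read from left to right, is a [4+2] cycloaddition of an alpha-oxoketene with an alkyne to a 4H-pyran-4-one.

Same in both reactions: the alkyne and the whole reacting skeleton. The alkyne has C1 carrying a trimethylsilyl group and C10 carrying a hydrogen, joined by the triple bond. The other partner is the chain O9, C3, C6, C7, O5: C3 is a carbonyl carbon with O9 as its oxygen, C6 is a carbon with one hydrogen, and C7 is the ketene carbon, double-bonded to C6 and to O5.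

Two bonds form, O9-C10 and C7-C1. As drawn, no bond breaks. O9-C3 drops to a single bond, C3-C6 rises to a double bond, C6-C7 drops to a single bond, and C10-C1 drops from a triple to a double bond.

The one change between the members is the group on C3: a chlorine atom in the chloro member, a trifluoromethyl group in the trifluoromethyl member. C3 takes part in neither new bond, but it is directly bonded to O9, an atom that gains a bond, and its own bonds to O9 and C6 change order.

Each product has a six-membered ring of five carbons and one oxygen. On that ring, C7 keeps O5 as a ketone, C1 keeps the trimethylsilyl group and C3 keeps the varied group, while C6 and C10 each keep their hydrogen.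

The geometries come from the gas phase for both media; the two barriers have the same kind of zero: the separated molecules; the kind of energy and the level stay the same throughout: electronic energy, at B3LYP-D3(BJ)/def2-SVP; no lower barrier is named where the two lie within 1.0 kcal/mol.

In the gas phase the calculation gives 12.5 kcal/mol for the chloro member and 9.3 kcal/mol for the trifluoromethyl member; the trifluoromethyl member's is the lower by 3.2 kcal/mol.

In a conductor-like polarizable continuum model of acetonitrile, the chloro member has a barrier of 14.3 kcal/mol and the trifluoromethyl member one of 12.0 kcal/mol; the trifluoromethyl member's is the lower by 2.3 kcal/mol.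

With the change of medium the chloro member's barrier moves by +1.8 kcal/mol and the trifluoromethyl member's by +2.7 kcal/mol; the trifluoromethyl member's barrier less the chloro member's makes a gap of -3.2 kcal/mol before the change and of -2.3 kcal/mol after, a move of 0.9 kcal/mol.

Across 299 counted pairs of 216 reactions in this class, 2.6 kcal/mol is the median size of a barrier's move and 0.4 kcal/mol that of a gap's; eight of ten gaps move by 0.7 kcal/mol or less; among the 196 pairs with a called gap in the gas phase the order is the same in the conductor-like model of acetonitrile for 170, the other way round for 2 and too close to call for 24; the count takes in this pair too.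

With a further pair of the class in view, the estimate of the gap in the conductor-like model of acetonitrile is the gap in the gas phase, to within 0.7 kcal/mol in eight cases of ten; a single barrier is another matter: its median move, 2.6 kcal/mol, is at least twice the gap's, 0.4 kcal/mol; these numbers are on the change of medium alone, not on how true the continuum model is.

Here the gap moves by 0.9 kcal/mol, which is beyond the allowance of 0.7 kcal/mol; and the order stands: the lower barrier is the trifluoromethyl member's in the gas phase and in the conductor-like model of acetonitrile.

How often such an estimate holds was counted on some computed cases of the class; for further cases it may hold less often.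

Outside that comparison, on the same geometries, the more reliable ωB97M-V/def2-TZVP gives gas-phase barriers of 20.0 kcal/mol for the chloro member and 17.4 kcal/mol for the trifluoromethyl member.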